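`O=[c:2]1[o:4][n:5][c:8](-[c:6]2ccccn2)[o:3]1>>O=[C:2]=[O:4].c1cc[c:6]([N:5]=[C:8]=[O:3])nc1`

`O=[c:2]1[o:4][n:5][c:8](-[c:6]2cccnc2)[o:3]1>>O=[C:2]=[O:4].c1cnc[c:6]([N:5]=[C:8]=[O:3])c1`

The two reactions shown share their class: either one, taken from left to right as drawn, is a loss of carbon dioxide from a dioxazolone to an isocyanate (the Lossen type).

The single change between the two reactions is the place of the ring nitrogen in the pyridyl group. On the left-hand side of each reaction stands one molecule, a dioxazolone with a five-membered ring. The atoms of that ring are C2, O4, N5, C8 and O3; C2 carries an exocyclic carbonyl oxygen, and C8 carries the pyridyl group through C6. On the right-hand side stand two molecules, carbon dioxide and a pyridyl isocyanate. In both members the right-hand side has the new bond C6-N5, and the bonds C6-C8, N5-O4 and C2-O3 are gone. C8-O3 rises to a double bond in the isocyanate, and O4-C2 rises to a double bond in carbon dioxide. C6 is itself an atom whose bonds change: through it the pyridyl group is attached to C8 on the left-hand side and to N5 on the right-hand side. On both sides, the ring nitrogen of the 2-pyridyl member is bonded directly to C6, and the ring nitrogen of the 3-pyridyl member has one carbon atom between it and C6.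

A reaction energy is, for both members, the difference between the separate, relaxed molecules of the two sides, left-hand side subtracted from right-hand side; the structures of reactants and products were optimised once, at B3LYP-D3(BJ)/def2-SVP, and their harmonic frequencies come from that level too; lower means further towards the negative; at 1.0 kcal/mol or less apart, two reaction energies are too close to call; neither the level nor the medium changes: each number is a reaction energy at B3LYP-D3(BJ)/def2-SVP in the gas phase; the conditions behind a free energy are an ideal gas at 1 atm for each molecule, and 298.15 K; two product molecules have more free motion than the one reactant had, and only the free energy counts that gain of entropy.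

In electronic energy, -47.1 kcal/mol is computed as the reaction energy of the 2-pyridyl member, -42.1 kcal/mol as that of the 3-pyridyl member: a difference of 5.0 kcal/mol, and the 2-pyridyl member lies lower.

In free energy the 2-pyridyl member shows a reaction energy of -60.8 kcal/mol, the 3-pyridyl member one of -56.1 kcal/mol; the two differ by 4.7 kcal/mol, with the 2-pyridyl member the lower.

The difference, the 3-pyridyl member's reaction energy less the 2-pyridyl member's, is what a formal exchange would cost or give: the 3-pyridyl member's reaction forwards together with the 2-pyridyl member's backwards.

The shifts from electronic energy to free energy are -13.7 kcal/mol (the 2-pyridyl member) and -14.0 kcal/mol (the 3-pyridyl member); the difference was +5.0 kcal/mol and becomes +4.7 kcal/mol: a change of 0.3 kcal/mol.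

The count for this class covers 269 pairs built from 190 reactions: by size, reaction energies shift by 14.1 kcal/mol in the median and differences change by 0.3 kcal/mol; eight in ten differences change by no more than 0.6 kcal/mol; ranking is possible in electronic energy for 104 pairs: in free energy the ranking comes out the same in 93, opposite in none, too close to call in 11; that count includes this pair.

On a further pair from this class, take the difference as it stands in electronic energy and use that value in free energy: eight pairs out of ten stay within 0.6 kcal/mol; the lower member stays the lower in 93 of 104 pairs that can be ranked; one reaction energy alone shifts by 14.1 kcal/mol in the median, at least double the 0.3 kcal/mol of a difference; the accuracy of the harmonic treatment is not what these counts test.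

Held against that rule, this pair's difference changes by 0.3 kcal/mol, within the rule's 0.6 kcal/mol; the ranking is the same both times: the 2-pyridyl member lies lower in electronic energy and in free energy.

How often such an estimate holds was counted on some computed cases of the class; for further cases it may hold less often.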